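The forecaster could see the two drawn structures, the list of bonds that change, and the method; of the energies and geometries it could see nothing. The starting material is `N[C:9](N)=[N:1]C[CH:2]=[O:5]`, an open chain. One end is a carbon, C9, that carries two amino groups and a double bond to N1. From N1 a methylene group leads on to the aldehyde carbon C2 with its oxygen O5. The product is `N[C:9]1(N)[O:5][C@H:2]2C[N:1]21`, a fused bicycle. In it N1, the methylene carbon and C2 make up a three-membered ring, while N1, C2, O5 and C9 make up a four-membered ring that shares the C2-N1 edge. Two bonds form in this step. C2-N1 is a new bond, and C9-O5 is a new bond as well. The carbonyl C2-O5 drops to a single bond, and C9-N1 drops to a single bond too.

From these drawings the forecaster reasoned that N1 has a lone pair and should act as the nucleophile toward the aldehyde carbon. It reasoned that the two amino groups on C9 would push electron density toward N1. The oxygen was expected to take on alkoxide character as that attack went on, and C9 was expected to become electrophilic enough to catch it. The forecaster judged that building two small rings from an open chain would be costly, and that giving up the carbonyl and the conjugation around C9 would add to the price. On the height of the barrier it therefore expected a large number. The forecaster thought the product would lie above the starting material in energy, so that the transition state should look like the product. Both new bonds were expected to be fairly short there, with the nitrogen-carbon contact guessed as the tighter of the two and the oxygen-carbon contact guessed as the looser one.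

Now to the calculated geometry. At the saddle point the reacting atoms N1, C2, O5 and C9 form a ring of four atoms. The optimised structure has C2-N1 measuring 1.52 Å at the transition state. For this bond, the forecast of 1.85 Å for C2-N1 was 0.33 Å too long. As a yardstick, the finished bicycle shows C2-N1 measuring 1.47 Å at the product end of the path. The other closing contact is the one between the oxygen and the carbon that bears the amino groups, and the calculation finds C9-O5 measuring 1.93 Å at the transition state. The forecast of 2.15 Å for C9-O5 was 0.22 Å too long. In the finished ring the same pair of atoms appears with C9-O5 measuring 1.48 Å at the product end of the path.

Distances are one way to ask how far a bond has come; bond orders are another. A note on terms: by bond order is meant the Wiberg bond order in the IAO basis, by charge the IAO charge, at B3LYP-D3(BJ)/def2-SVP. Counted that way, C2-N1 has made 87% of its change in bond order at the transition state, and C9-O5 has made 43% of its change in bond order. The two old double bonds can be read the same way: the saddle point carries a bond order of 1.13 for C2-O5 and a bond order of 1.04 for C9-N1. For the new bonds as a pair, on average the two forming bonds stand at 65% of their change in bond order. On the place of the saddle point along the path, the blind forecast that the transition state would be late holds: the transition state is late.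

What remains is the price of getting there. For the energies, the level is M06-2X/def2-TZVP//B3LYP-D3(BJ)/def2-SVP in the gas phase and the energies are given in electronic energy, unless something else is named; a barrier is counted from the minimum at the reactant end of the path. Going from the open chain to the bicycle costs a reaction energy of 38.1 kcal/mol in electronic energy between the minima at the two ends of the path at M06-2X/def2-TZVP//B3LYP-D3(BJ)/def2-SVP in the gas phase. The climb to the saddle point comes out as a barrier of 50.8 kcal/mol in electronic energy above the minimum at the reactant end of the path at M06-2X/def2-TZVP//B3LYP-D3(BJ)/def2-SVP in the gas phase. Against that figure, the blind forecast of 45.0 kcal/mol for the barrier in electronic energy above the minimum at the reactant end of the path at M06-2X/def2-TZVP//B3LYP-D3(BJ)/def2-SVP in the gas phase was 5.8 kcal/mol too low.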